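`C/[CH:9]=[CH:2]/[CH+]/[CH:7]=[CH:1]/c1ccccc1`

The bonds at stake are C9-C1, C9-C2 and C7-C1, in the reaction `C/[CH:9]=[CH:2]/[CH+]/[CH:7]=[CH:1]/c1ccccc1>>C[C@@H:9]1[CH+:2]C=[CH:7][C@H:1]1c1ccccc1`.

The step drawn here, read from left to right, is a 4 pi electrocyclic ring closure of a pentadienyl cation.

What is the reactant? It is an open cation whose chain of five carbons runs C9, C2, an unlabelled carbon, C7, C1. The unlabelled carbon lies in the middle of that chain, is bonded to C2 and C7, bears one hydrogen and carries the formal positive charge as drawn. C9 and C2 are joined by a double bond, and C7 and C1 are joined by another. Both double bonds are drawn trans, one on each side of the charged carbon.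

What sits at the reacting atoms? C9 bears a methyl group and one hydrogen. C1 bears a phenyl ring and one hydrogen. The two chain ends therefore carry different groups. C2 and C7 each bear one hydrogen and no other group.

Which bonds change? C9-C1 forms, and it joins the two ends of the chain. C9-C2 drops to a single bond. C7-C1 drops to a single bond. No bond breaks in this step, and the phenyl ring is drawn the same way on both sides.

What is new in the product? C9-C1 closes a five-membered ring. C9 now bears its methyl group, C1 its phenyl ring, and each is drawn as a stereocentre. The formal positive charge is drawn on C2, and C7 has a double bond to the unlabelled carbon.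

Electronic energies in the gas phase, barriers from the reactant at its lowest located minimum; both levels on geometries from B3LYP-D3(BJ)/def2-SVP.

22.8 kcal/mol at B3LYP-D3(BJ)/def2-SVP, 23.7 kcal/mol at B3LYP-D3(BJ)/def2-TZVP: this step's barrier moves by +0.9 kcal/mol between the two.

The class's own record, 188 steps computed alike: a median move of 0.0 kcal/mol, eight of ten from -0.8 kcal/mol to +0.4 kcal/mol: this step lies over the upper end of that span.

The class's median move, 0.0 kcal/mol, is small: what counts on a next step of this class computed alike is the allowance: the barrier at B3LYP-D3(BJ)/def2-SVP with the median added came within 0.8 kcal/mol of the barrier at B3LYP-D3(BJ)/def2-TZVP in eight of ten or more of these steps.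

For this step the sum is 22.8 kcal/mol and the barrier at B3LYP-D3(BJ)/def2-TZVP 23.7 kcal/mol: 0.9 kcal/mol apart, outside the allowance; without the median added the miss is 0.9 kcal/mol; this step is itself among the 188 steps counted.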